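Two new bonds have to be made in `C[C:6]1=[CH:4]CC[CH:8]=[CH:2]1.NC(=O)[CH:1]=[CH2:5]>>C[C:6]1=[CH:2][C@H:8]2CC[C@@H:4]1[C@H:1](C(N)=O)[CH2:5]2`: C4-C1 and C8-C5. C4 and C8 are the two ends of the diene `C[C:6]1=[CH:4]CC[CH:8]=[CH:2]1`. C1 carries the carbamoyl group and C5 is the methylene end of the dienophile `[CH2:5]=[CH:1]C(N)=O`. On the way to the product, C6-C2 rises to a double bond, C4-C6 drops to a single bond, C2-C8 drops to a single bond and C1-C5 drops to a single bond. The methyl group stays on C6, and three two-carbon bridges then link C4 and C8 in the bicyclic product. As drawn, from left to right, this step is a Diels-Alder reaction.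

The saddle point and the minima on both sides were optimised at B3LYP-D3(BJ)/def2-SVP, and every other level is a single point on those geometries. At the saddle point the reacting atoms form a ring of six atoms, and the structure is exo, with the amide carbonyl group s-cis to the reacting C1-C5 double bond. What barrier does each level give for this saddle point? What reaction energy does each level give? How far does each barrier stand from the one at the geometry's own level?

The setting, unless another is named: electronic energy, B3LYP-D3(BJ)/def2-SVP, the gas phase, with a barrier measured from the separated molecules. For the geometry's own level, the calculation arrives at a barrier of 11.4 kcal/mol at B3LYP-D3(BJ)/def2-SVP in the gas phase, in electronic energy, above the separated molecules. The first single point yields a barrier of 22.5 kcal/mol at B3LYP/6-31G(d)//B3LYP-D3(BJ)/def2-SVP in the gas phase, in electronic energy, above the separated molecules. The second brings a barrier of 16.1 kcal/mol at ωB97X-D/def2-SVP//B3LYP-D3(BJ)/def2-SVP in the gas phase, in electronic energy, above the separated molecules. The third comes to a barrier of 18.6 kcal/mol at ωB97X-D/6-311+G(d,p)//B3LYP-D3(BJ)/def2-SVP in the gas phase, in electronic energy, above the separated molecules.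

Now the reaction energies, for the step from the two molecules to the bicyclic product. The optimisation level itself has a -38.6 kcal/mol reaction energy at B3LYP-D3(BJ)/def2-SVP in the gas phase, in electronic energy, between the separate, relaxed molecules of the two sides. In the same order as before, the single points yield a -28.4 kcal/mol reaction energy at B3LYP/6-31G(d)//B3LYP-D3(BJ)/def2-SVP in the gas phase, in electronic energy, between the separate, relaxed molecules of the two sides and a -45.6 kcal/mol reaction energy at ωB97X-D/def2-SVP//B3LYP-D3(BJ)/def2-SVP in the gas phase, in electronic energy, between the separate, relaxed molecules of the two sides. The third brings a -40.0 kcal/mol reaction energy at ωB97X-D/6-311+G(d,p)//B3LYP-D3(BJ)/def2-SVP in the gas phase, in electronic energy, between the separate, relaxed molecules of the two sides.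

Now the shifts of the barrier, level by level. For the first single point, going from B3LYP-D3(BJ)/def2-SVP to B3LYP/6-31G(d)//B3LYP-D3(BJ)/def2-SVP, in electronic energy in the gas phase, raises the barrier, counted from the separated molecules, by 11.1 kcal/mol. For the second, going from B3LYP-D3(BJ)/def2-SVP to ωB97X-D/def2-SVP//B3LYP-D3(BJ)/def2-SVP, in electronic energy in the gas phase, raises the barrier, counted from the separated molecules, by 4.7 kcal/mol. For the third, going from B3LYP-D3(BJ)/def2-SVP to ωB97X-D/6-311+G(d,p)//B3LYP-D3(BJ)/def2-SVP, in electronic energy in the gas phase, raises the barrier, counted from the separated molecules, by 7.2 kcal/mol.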